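`C[N+:1](C)([C@H:8](C=O)[CH3:7])[O-:5]`

Two methyl groups, the oxygen O5 and the carbon C8 sit on the nitrogen N1 of the reactant, and C8 in turn bears a formyl group, one hydrogen and the methyl carbon C7. The reaction as drawn is `C[N+:1](C)([C@H:8](C=O)[CH3:7])[O-:5]>>O=C[CH:8]=[CH2:7].C[N:1](C)[OH:5]`. As drawn, from left to right, this step is a Cope elimination.

The reactant `[CH3:7][C@@H:8](C=O)[N+:1](C)(C)[O-:5]` is an amine oxide: N1 carries a formal positive charge, O5 a formal negative charge, and the molecule as a whole is neutral. O5 has N1 as its one bonded neighbour. C8 is a stereocentre, its four substituents being N1, C7, the formyl carbon and a hydrogen. C7 has C8 as its one carbon neighbour, and one of its three hydrogens is called H7 here. The named atoms are linked as an unbroken chain in the reactant, running from O5 through N1, C8 and C7 to H7. The formyl group lies outside the list of changing bonds: its carbon-oxygen double bond and its link to C8 are drawn unchanged on both sides, and the two methyl groups on N1 stay in place as well.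

In this step H7-C7 breaks and H7-O5 forms. C8-N1 breaks, which parts the reactant into two molecules, and C7-C8 rises to a double bond. One product is `[CH2:7]=[CH:8]C=O`, in which C8 bears the formyl group and one hydrogen, C7 bears two hydrogens, and the stereocentre of the reactant is gone. The other is `C[N:1](C)[OH:5]`, in which the uncharged N1 bears two methyl groups and O5, and O5 bears the former H7.

Counted from the reactant at its lowest located minimum; in this class one molecule passes through the saddle point; all at B3LYP-D3(BJ)/def2-SVP in the gas phase, the geometries and harmonic frequencies too. Added here is the change in zero-point energy, the energy that a molecule's vibrations keep even at absolute zero. In electronic energy 11.3 kcal/mol, with zero-point energy 7.4 kcal/mol: this reaction's correction comes to -3.9 kcal/mol. Over 63 counted reactions of the class: a median of -4.3 kcal/mol, -4.8 kcal/mol to -3.5 kcal/mol for four in five. Among these reactions a correction of -4.3 kcal/mol brought the electronic barrier to the one with zero-point energy, within a margin of 0.8 kcal/mol, in at least four cases in five. 11.3 kcal/mol less 4.3 kcal/mol leaves 7.0 kcal/mol; computed: 7.4 kcal/mol; the gap, 0.4 kcal/mol, lies inside the margin. On the same geometries the more reliable ωB97M-V/def2-TZVP gives this step an electronic barrier of 24.1 kcal/mol.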